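Note to self, on what "the barrier" actually means for one saddle point. Two bonds have to form in `CC(C)[C:8](C)=[C:3]=O.COC[CH:9]=[O:5]>>COC[C@@H:9]1[C@@:8](C)(C(C)C)[C:3](=O)[O:5]1`: C8-C9 and C3-O5. Nothing in the drawing breaks outright, but C8-C3 drops to a single bond and C9-O5 drops to a single bond. The step drawn here, read from left to right, is a [2+2] cycloaddition of a ketene with a carbonyl compound to a beta-lactone.

Reading the structures: C8 carries a methyl and an isopropyl group, C9 carries the methoxymethyl group, and C3 keeps its outer oxygen as a carbonyl. The drawn product holds a four-membered ring.

What number do I write down for the barrier of this step? Above which starting point, and in which kind of energy? I need a convention before I can answer. What follows is electronic energy at ωB97M-V/def2-TZVP on geometries from B3LYP-D3(BJ)/def2-SVP in the gas phase wherever nothing else is named, with each barrier counted from the separated molecules.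

I go through the kinds of energy one at a time, starting from the bare electronic energy. The saddle point stands at a barrier in electronic energy above the separated molecules at ωB97M-V/def2-TZVP//B3LYP-D3(BJ)/def2-SVP in the gas phase that comes to 24.2 kcal/mol. The next rung is a barrier in electronic energy with zero-point energy above the separated molecules at ωB97M-V/def2-TZVP//B3LYP-D3(BJ)/def2-SVP in the gas phase that comes to 25.8 kcal/mol. The rung after that is a barrier in enthalpy above the separated molecules at ωB97M-V/def2-TZVP//B3LYP-D3(BJ)/def2-SVP in the gas phase that comes to 25.0 kcal/mol.

The free energy of activation is the free energy of the saddle point minus that of the starting state, the quantity that goes into a rate constant. For this step the calculation gives a barrier in free energy (harmonic, 1 atm) above the separated molecules at ωB97M-V/def2-TZVP//B3LYP-D3(BJ)/def2-SVP in the gas phase that comes to 39.4 kcal/mol. Swapping the treatment of the low modes gives a barrier in free energy (low modes after Grimme, 1 atm) above the separated molecules at ωB97M-V/def2-TZVP//B3LYP-D3(BJ)/def2-SVP in the gas phase that comes to 39.9 kcal/mol. Changing the standard state brings us to a barrier in free energy (harmonic, 1 M) above the separated molecules at ωB97M-V/def2-TZVP//B3LYP-D3(BJ)/def2-SVP in the gas phase that comes to 37.5 kcal/mol. Making both changes leaves a barrier in free energy (low modes after Grimme, 1 M) above the separated molecules at ωB97M-V/def2-TZVP//B3LYP-D3(BJ)/def2-SVP in the gas phase that comes to 38.0 kcal/mol.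

Now the starting point of the count. With two partners there are two starting points to keep apart in my notes. How far apart do they lie? Counted from the complex of the two partners the barrier in electronic energy at B3LYP-D3(BJ)/def2-SVP in the gas phase is 6.0 kcal/mol higher than counted from the separated molecules. Keep basis-set superposition in mind: with a double-zeta basis, partners that sit close use each other's basis functions, so the complex and the saddle point both come out a few kcal/mol too low relative to the separated molecules.

Next, the barriers counted from the complex, for two kinds of energy. The saddle point here stands at a barrier in electronic energy above the complex of the two partners at ωB97M-V/def2-TZVP//B3LYP-D3(BJ)/def2-SVP in the gas phase that comes to 29.0 kcal/mol. Beside it goes a barrier in free energy (harmonic, 1 atm) above the complex of the two partners at ωB97M-V/def2-TZVP//B3LYP-D3(BJ)/def2-SVP in the gas phase that comes to 33.4 kcal/mol.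

Where does the step lead? To `COC[C@H]1OC(=O)[C@]1(C)C(C)C`, with a reaction energy in electronic energy between the minima at the two ends of the path at ωB97M-V/def2-TZVP//B3LYP-D3(BJ)/def2-SVP in the gas phase that comes to -30.1 kcal/mol, beside a reaction energy in electronic energy between the minima at the two ends of the path at B3LYP-D3(BJ)/def2-SVP in the gas phase that comes to -27.7 kcal/mol.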